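Start with the ring of six atoms in which the bonds change, and read it off the reaction as drawn: `Br[C:5](=[CH2:7])[CH:4]=[O:2].CCO[CH:1]=[CH2:9]>>CCO[C@@H:1]1[CH2:7][C:5](Br)=[CH:4][O:2][CH2:9]1`. The step drawn here, read from left to right, is a hetero-Diels-Alder reaction of a heterodiene with an alkene. What are the two molecules on the left? The heterodiene `[CH2:7]=[C:5](Br)[CH:4]=[O:2]` is an aldehyde, with O2 as its carbonyl oxygen on C4 and C7 as the methylene end of its carbon-carbon double bond. The alkene `[CH2:9]=[CH:1]OCC` is ethyl vinyl ether, with C1 and C9 as the two carbons of its double bond. What sits at the reacting atoms? You find bromine on C5, the ethoxy group on C1, and a hydrogen on C4; C9 is a methylene end. On the right stands a single molecule, `CCO[C@H:1]1[CH2:9][O:2][CH:4]=[C:5](Br)[CH2:7]1`, a six-membered ring with one oxygen in it, and C1 is drawn there as a stereocentre of one configuration. Which bonds are new on the product side? C7-C1 forms between the two molecules, and O2-C9 forms between them as well. What is gone? Drawn double on the left, C7-C5 drops to a single bond, C4-O2 drops to a single bond, and C1-C9 drops to a single bond. And C5-C4, drawn single on the left, rises to a double bond. In this class two molecules become one; for both reaction energies the reactant side's energy is taken off the product side's: a difference between the separate, relaxed molecules of the two sides; everything here is at B3LYP-D3(BJ)/def2-SVP in the gas phase, the geometries and harmonic frequencies too; free energies are for ideal gases at 298.15 K, each species at 1 atm. In electronic energy the reaction energy is -28.0 kcal/mol, in free energy -9.7 kcal/mol: this step's correction comes to +18.3 kcal/mol. The entropy term alone comes to +14.1 kcal/mol: the product is one molecule where two moved and turned freely, and that motion is now vibration; the rest of the correction, +4.2 kcal/mol, is zero-point energy and thermal enthalpy. Over 22,021 computed steps of every class in which two molecules become one (up to 28 non-hydrogen atoms), around a median of +18.1 kcal/mol, four in five of the corrections lie from +16.1 kcal/mol to +19.7 kcal/mol; without a class to go by, the estimate is the electronic reaction energy plus 18.1 kcal/mol, give or take 2.0 kcal/mol. The margin is too narrow for some kinds of joining, though, whose correction is only about 15 kcal/mol. Set apart as this class, 174 counted steps show a median correction of +19.1 kcal/mol, with +18.3 kcal/mol to +19.8 kcal/mol for four in five; the step told here stands at the lower end of that range. The finer rule puts the reaction energy in free energy of a further step of the class at its electronic reaction energy plus 19.1 kcal/mol, margin 0.8 kcal/mol (how far that range reaches from its median); both margins are on the correction between the two kinds of energy, neither on the level's own error. For this step the count of molecules alone leads to -9.9 kcal/mol, the calculation to -9.7 kcal/mol: a gap of 0.2 kcal/mol, inside the count's margin of 2.0 kcal/mol. The class's rule, worked likewise: -28.0 kcal/mol plus 19.1 kcal/mol gives -8.9 kcal/mol, 0.8 kcal/mol from the computed -9.7 kcal/mol, inside the class's margin of 0.8 kcal/mol; the nearer estimate is the coarser one.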